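The tert-butyl member: `CC(C)(C)/[CH:9]=[CH:2]/[CH2:3][B:5](F)F>>CC(C)(C)[C@H:9]([CH:2]=[CH2:3])[B:5](F)F`. The trimethylsilyl member: `C[Si](C)(C)/[CH:9]=[CH:2]/[CH2:3][B:5](F)F>>C[Si](C)(C)[C@H:9]([CH:2]=[CH2:3])[B:5](F)F`. Read from left to right, both reactions drawn here are of one class: each is a 1,3-borotropic shift of an allylboron compound.

One group separates the two structures: C9 carries a tert-butyl group in the tert-butyl member and a trimethylsilyl group in the trimethylsilyl member. The one group has three methyl groups on a carbon atom, the other has three methyl groups on a silicon atom. The rest of the two reactants is the same. Each is an allylboron compound in which B5 bears two fluorine atoms and is bonded to the methylene carbon C3; C3 is bonded to C2, and C2 is joined to C9 by a trans double bond. In both reactions B5-C9 forms and B5-C3 breaks. C2-C9 drops to a single bond, and C3-C2 rises to a double bond. The changed group sits directly on C9, an atom that gains a bond, and its own bond to C9 stays in place. Each product is again an allylboron compound: C3 is now a terminal methylene carbon, and C9, bonded to hydrogen, the changed group, B5 and C2, is a stereocentre.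

The kind of energy and the level stay the same throughout: electronic energy, at B3LYP-D3(BJ)/def2-SVP; the energies in both media rest on the geometries optimised in the gas phase; a barrier means, for both members, the height above the reactant at its lowest located minimum; no lower barrier is named where the two lie within 1.0 kcal/mol. In the gas phase the barrier is 31.6 kcal/mol for the tert-butyl member and 29.1 kcal/mol for the trimethylsilyl member: the two lie 2.5 kcal/mol apart, and the trimethylsilyl member has the lower barrier. The tert-butyl member's barrier stands at 29.4 kcal/mol and the trimethylsilyl member's at 27.1 kcal/mol in a conductor-like polarizable continuum model of acetonitrile, a gap of 2.3 kcal/mol with the trimethylsilyl member as the lower. From the gas phase to the conductor-like model of acetonitrile the tert-butyl member's barrier moves by -2.2 kcal/mol and the trimethylsilyl member's by -2.0 kcal/mol; the trimethylsilyl member's barrier less the tert-butyl member's makes a gap of -2.5 kcal/mol before the change and of -2.3 kcal/mol after, a move of 0.2 kcal/mol. Over 90 counted pairs, made of 91 reactions of this class, a gap moves by 0.2 kcal/mol in the median where a barrier moves by 0.5 kcal/mol (sizes alone), and by 0.4 kcal/mol or less in eight pairs of ten; among the 56 pairs with a called gap in the gas phase the order is the same in the conductor-like model of acetonitrile for 54, the other way round for none and too close to call for 2; this pair is among those counted. Where a further pair of the class comes in, the estimate of the gap in the conductor-like model of acetonitrile is the gap in the gas phase, to within 0.4 kcal/mol in eight cases of ten; a single barrier is another matter: its median move, 0.5 kcal/mol, is at least twice the gap's, 0.2 kcal/mol; how true the continuum model is lies outside these numbers. For this pair the gap's move is 0.2 kcal/mol: within the 0.4 kcal/mol of eight in ten; the trimethylsilyl member has the lower barrier in the gas phase and in the conductor-like model of acetonitrile alike: the order holds.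

How often such an estimate holds was counted on some computed cases of the class; for further cases it may hold less often.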